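Take the reaction as drawn: `[N:3]1(C[C@@]2(C)Oc3c(c(C)c(O)c(c3CC2)C)C)CCN(c2ccc(Cl)cc2)CC1.C(=C)[CH2:4][Br:2]>>c1(C)c2c(O[C@](CC2)(C)C[N+:3]2(CCN(c3ccc(cc3)Cl)CC2)[CH2:4]C=C)c(c(C)c1O)C.[Br-:2]`. On N3 you find the methylene group that ties it to a quaternary ring carbon of the substrate, along with the ring carbons of the piperazine; the other nitrogen of that ring carries the chlorophenyl group. On C4 you find Br2, two hydrogens and the vinyl group. Which bonds change? N3-C4 forms and C4-Br2 breaks. In the product N3 bears a positive formal charge, and bromide stands apart as an anion.

The step is a displacement of halide from an alkyl halide by a tertiary amine.

So how high is the barrier of this step? In which kind of energy, and above what? These are all questions about one saddle point. One convention for what comes: the zero is the isolated molecules, with gas-phase electronic energy, except where stated. The source of both geometries and energies is a neural network potential, OrbMol v2.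

What do you get on that footing? The step has a barrier of 23.1 kcal/mol in electronic energy above the separate molecules. The barrier is that of a single initial conformer.

Next comes free energy, with low modes after Grimme. What is that treatment? It counts each vibration as something between an oscillator and a free rotor, closer to the rotor the softer the vibration. Now look at the effect on this step: on the scale of free energy (Grimme's treatment of low modes, 1 atm and 298 K), the barrier counted from the separated molecules lies 15.4 kcal/mol above its value in electronic energy. The step now has a barrier of 38.5 kcal/mol in free energy above the isolated molecules.

One question remains: where does the count begin? The two partners can stand apart, or they can lie together as one unit. The electronic barrier is 4.5 kcal/mol higher from the two partners' complex than from the separate molecules. For the electronic energy the step then has a barrier of 27.6 kcal/mol in electronic energy above the two partners' complex. Its free-energy counterpart is a barrier of 30.5 kcal/mol in free energy above the two partners' complex. The potential mimics ωB97M-V in def2-TZVPD.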